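The structures as drawn already fix the question. The diene `F/[CH:1]=[CH:3]/[CH:8]=[CH2:4]` carries its fluorine on C1, at one terminus, while C4 at the other terminus is a bare methylene end. The partner `COC(OC)[CH:6]=[O:2]` is an aldehyde: O2 is double-bonded to C6, and C6 bears one hydrogen and the dimethoxymethyl group. Either terminus of the diene can meet either end of the carbonyl, and each choice closes a six-membered ring.

The meta pair is drawn as `F/[CH:1]=[CH:3]/[CH:8]=[CH2:4].COC(OC)[CH:6]=[O:2]>>COC(OC)[C@H:6]1[CH2:4][CH:8]=[CH:3][C@@H:1](F)[O:2]1`. Here C4-C6 forms and C1-O2 forms, which puts the ring oxygen and the fluorine on one carbon. The ortho pair is drawn as `F/[CH:1]=[CH:3]/[CH:8]=[CH2:4].COC(OC)[CH:6]=[O:2]>>COC(OC)[C@@H:6]1[C@@H:1](F)[CH:3]=[CH:8][CH2:4][O:2]1`. Here C1-C6 forms and C4-O2 forms, which joins the fluorine-bearing carbon to the carbon that carries the dimethoxymethyl group. On all four paths C3-C8 rises to a double bond, while C1-C3, C4-C8 and C6-O2 each drop to a single bond. Each pair then divides by the shape of the transition state, with the dimethoxymethyl group as reference. The endo meta path leads to `COC(OC)[C@H]1CC=C[C@@H](F)O1`, the exo meta path to `COC(OC)[C@@H]1CC=C[C@@H](F)O1`, the exo ortho path to `COC(OC)[C@H]1OCC=C[C@@H]1F` and the endo ortho path to `COC(OC)[C@@H]1OCC=C[C@@H]1F`.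

From the structures alone, the forecaster reasoned that the lone pairs of the fluorine would polarise the diene and make C4 the most nucleophilic carbon. It expected positive charge to gather on the allyl fragment holding C1 and C3. The fluorine on C1 should stabilise that charge by donation. The forecaster argued that C6 should bond to C4 and that O2 should close onto C1. Attack of C6 on the fluorinated carbon would meet the less nucleophilic terminus. The forecaster judged that the dimethoxymethyl group would have no pi system to offer the diene, and that the endo shape would cost more than the exo shape in each pair. The forecaster expected that the barriers would rise from the exo meta path through the endo meta path and the exo ortho path to the endo ortho path.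

Energies are given in electronic energy at ωB97M-V/def2-TZVP//B3LYP-D3(BJ)/def2-SVP in the gas phase and a barrier is counted from the separated molecules, unless something else is named. The blind forecast that the barriers would rise in the order the exo meta path, the endo meta path, the exo ortho path and the endo ortho path holds as far as the calculation tells them apart: in rising order of the barrier in electronic energy above the separated molecules at ωB97M-V/def2-TZVP//B3LYP-D3(BJ)/def2-SVP in the gas phase: the endo meta path, 17.1 kcal/mol, and the exo meta path, 17.8 kcal/mol, about the same; the exo ortho path, 22.7 kcal/mol, and the endo ortho path, 23.5 kcal/mol, about the same.

Within the meta pair, the barrier in electronic energy above the separated molecules at ωB97M-V/def2-TZVP//B3LYP-D3(BJ)/def2-SVP in the gas phase of the endo meta path and that of the exo meta path lie 0.7 kcal/mol apart, which counts as about the same, and the endo meta path and the exo meta path lie too close to name a winner. Across the regiochemical fork, the barrier in electronic energy above the separated molecules at ωB97M-V/def2-TZVP//B3LYP-D3(BJ)/def2-SVP in the gas phase of the endo meta path lies 5.6 kcal/mol below that of the exo ortho path. For the remaining ortho member, the barrier in electronic energy above the separated molecules at ωB97M-V/def2-TZVP//B3LYP-D3(BJ)/def2-SVP in the gas phase of the endo meta path lies 6.4 kcal/mol below that of the endo ortho path.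

By bond order is meant the Wiberg bond order in the IAO basis, at B3LYP-D3(BJ)/def2-SVP. How far have the forming bonds come at each saddle point, and how evenly? Beginning with the meta pair, the computed geometry shows 1.98 Å for C4-C6 and 2.15 Å for C1-O2 at the transition state of the endo meta path, with a synchronicity of 0.67 at the transition state of the endo meta path. The two forming bonds have made 36% of their change in bond order on average at the transition state of the endo meta path. At the transition state of the endo meta path, C1-O2 is less advanced than C4-C6, and the transition state of the endo meta path is early.

The exo partner has 2.06 Å for C4-C6 and 2.07 Å for C1-O2 at the transition state of the exo meta path, with a synchronicity of 0.78 at the transition state of the exo meta path. The two forming bonds have made 37% of their change in bond order on average at the transition state of the exo meta path. At the transition state of the exo meta path, C1-O2 is less advanced than C4-C6, and the transition state of the exo meta path is early.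

Turning to the ortho pair, the optimised structure has 2.08 Å for C1-C6 and 2.03 Å for C4-O2 at the transition state of the exo ortho path, with a synchronicity of 0.91 at the transition state of the exo ortho path. The two forming bonds have made 40% of their change in bond order on average at the transition state of the exo ortho path, and the transition state of the exo ortho path is early.

The endo partner has 2.03 Å for C1-C6 and 2.06 Å for C4-O2 at the transition state of the endo ortho path, with a synchronicity of 0.86 at the transition state of the endo ortho path. The two forming bonds have made 41% of their change in bond order on average at the transition state of the endo ortho path, and the transition state of the endo ortho path is central.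

Now the closed rings themselves. In rising order of the reaction energy in electronic energy between the separate, relaxed molecules of the two sides at ωB97M-V/def2-TZVP//B3LYP-D3(BJ)/def2-SVP in the gas phase: the exo meta path, -40.4 kcal/mol; the endo meta path, -37.3 kcal/mol; the endo ortho path, -31.4 kcal/mol; the exo ortho path, -29.2 kcal/mol. Does the reaction energy go along with the barrier here? Among the four paths, in every pair that differs in both, the lower barrier in electronic energy above the separated molecules at ωB97M-V/def2-TZVP//B3LYP-D3(BJ)/def2-SVP in the gas phase goes with the lower reaction energy between the separate, relaxed molecules of the two sides.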